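The forecaster thought of an insertion on seeing the drawn step `[O:4]=[CH2:6].[H]/N=[CH:5]\[CH:7]=C=C>>[H]/N=[CH:5]\[O:4][CH2:6][CH:7]=C=C`. Partner A is `[H]/N=[CH:5]\[CH:7]=C=C`, which bears C5 and C7, and partner B is `[CH2:6]=[O:4]`, which bears O4 and C6. In the drawing O4 ends up bonded to C5 and C6 to C7, so C5-O4 and C6-C7 are the new bonds, C5-C7 is lost, and C6-O4 drops to a single bond. The reacting atoms C5, C7, C6 and O4 make up a ring of four atoms at the transition state.

The forecaster judged the exchange to be a kind of sigma-bond metathesis, with one carbon-carbon sigma bond and one carbon-oxygen pi bond traded for two new sigma bonds. It reasoned that a four-center step would lack the orbital topology that eases other pericyclic steps. The barrier should suffer accordingly. The substituents should soften this somewhat. The imine nitrogen should donate its lone pair toward C5 as C5-C7 lengthens, and that should make C5 a good acceptor for the incoming oxygen. The departing C7 should behave as an allenyl-propargyl anion fragment, and it should be well suited to attack the electrophilic carbon C6. This polar assistance should bring the barrier below that of an unassisted hydrocarbon metathesis, but it should stay in the range of forbidden four-center processes. The forecaster concluded with one figure for that barrier. The forecaster expected C5-C7 to be stretched beyond a normal single bond at the transition state and not yet broken. C5-O4 should be comparably partial there. The forecaster assumed that bond breaking and bond making would be coupled in one tight cycle, so the transition state should sit near the middle of the path.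

For the energies, the level is ωB97M-V/def2-TZVP//B3LYP-D3(BJ)/def2-SVP in the gas phase and the energies are given in electronic energy, unless something else is named; a barrier is counted from the complex of the two partners. The path runs in one stage. One figure for its summit is a barrier of 65.2 kcal/mol in electronic energy above the separated molecules at B3LYP-D3(BJ)/def2-SVP in the gas phase. A second figure for the climb is a barrier of 75.1 kcal/mol in electronic energy above the complex of the two partners at ωB97M-V/def2-TZVP//B3LYP-D3(BJ)/def2-SVP in the gas phase. The blind forecast of 55.0 kcal/mol for the barrier in electronic energy above the complex of the two partners at ωB97M-V/def2-TZVP//B3LYP-D3(BJ)/def2-SVP in the gas phase came out 20.1 kcal/mol too low. The step closes with a reaction energy in electronic energy between the minima at the two ends of the path at ωB97M-V/def2-TZVP//B3LYP-D3(BJ)/def2-SVP in the gas phase that comes to -15.4 kcal/mol.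

Part of the climb goes into bending the two molecules: the electronic distortion energy of partner A at B3LYP-D3(BJ)/def2-SVP in the gas phase, 39.7 kcal/mol, is larger than that of partner B, 20.8 kcal/mol. The two bent molecules then meet with an electronic interaction energy of 4.8 kcal/mol between the two distorted partners at the transition state at B3LYP-D3(BJ)/def2-SVP in the gas phase. For the frontier orbitals, the gap from the HOMO of partner A to the LUMO of partner B at B3LYP-D3(BJ)/def2-SVP, 5.9 eV, and the gap from the HOMO of partner B to the LUMO of partner A at B3LYP-D3(BJ)/def2-SVP, 6.1 eV, are about the same.

For charges and bonds alike, by bond order is meant the Wiberg bond order in the IAO basis, by charge the IAO charge, at B3LYP-D3(BJ)/def2-SVP. Between the partners, partner A has given up 0.24 e of charge at the transition state, and partner B has taken up 0.24 e of charge at the transition state. The oxygen atom goes from O4 with a charge of -0.36 e at the reactant end of the path to O4 with a charge of -0.52 e at the transition state. Its new neighbour goes from C5 with a charge of 0.05 e at the reactant end of the path to C5 with a charge of 0.19 e at the transition state.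

Now the lengths. The path shows C5-C7 measuring 1.47 Å at the reactant end of the path and then C5-C7 measuring 1.82 Å at the transition state. The forecast of 2.05 Å for C5-C7 came out 0.23 Å too long. The finished carbon-oxygen bond has C5-O4 measuring 1.36 Å at the product end of the path, and the saddle point has C5-O4 measuring 1.92 Å at the transition state. The forecast of 1.90 Å for C5-O4 came out 0.02 Å too short, which counts as a hit. The new carbon-carbon bond appears with C6-C7 measuring 1.73 Å and ends with C6-C7 measuring 1.51 Å at the product end of the path.

The bond orders complete the description of the saddle point: the bond order of C6-C7 at the transition state, 0.65, is larger than that of C5-O4, 0.36. Beside these stand C5-C7 with a bond order of 0.55 at the transition state and C6-O4 with a bond order of 1.26. Expressed as progress, C6-C7 stands at 65% of its change in bond order, while C5-O4 stands at 34% of its change in bond order. C5-C7 stands at 49% of its change in bond order. The three bonds share a synchronicity of 0.84 at the transition state. On average the three forming and breaking bonds stand at 49% of their change in bond order at the transition state. On where the saddle point lies along the path, the blind forecast that the transition state would be central holds: the transition state is central.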